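`FC(F)(F)C[CH2:6][N+:7]#[C-:8]>>FC(F)(F)C[CH2:6][C:8]#[N:7]`

`COC(C[CH2:6][N+:7]#[C-:8])OC>>COC(C[CH2:6][C:8]#[N:7])OC`

As drawn, from left to right, either reaction is a rearrangement of an isocyanide to a nitrile.

Same in both: the reacting end of the chain, a methylene carbon C6 that carries an isocyano group through its nitrogen N7, with C8 as the terminal carbon. As drawn, N7 bears the formal plus charge and C8 the formal minus, with a triple bond between the two atoms. The bond changes are also shared: C6-C8 forms and C6-N7 breaks. N7 and C8 stay bonded to each other, so the group ends up attached through carbon, and the formal charges are gone. The one change sits at the other end of the chain: a trifluoromethyl group in the trifluoromethyl member, and in the dimethoxymethyl member a carbon with one hydrogen and two methoxy groups. In each, the group hangs on the unlabelled methylene bonded to C6, so it is one carbon removed from the reacting atoms. Each product is a nitrile, with C8 as the cyano carbon on C6 and the group untouched.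

Gaps of 1.0 kcal/mol or less are left uncalled; one set of geometries, from the gas phase, serves both media; for either member a barrier is the height above the reactant at its lowest located minimum; all barriers here are electronic energies from one level, B3LYP-D3(BJ)/def2-SVP. The barriers in the gas phase are 43.9 kcal/mol for the trifluoromethyl member and 43.1 kcal/mol for the dimethoxymethyl member; at 0.8 kcal/mol apart the two are too close to call. In a conductor-like polarizable continuum model of acetonitrile, the trifluoromethyl member has a barrier of 45.0 kcal/mol and the dimethoxymethyl member one of 43.7 kcal/mol; the dimethoxymethyl member's is the lower by 1.3 kcal/mol. Going from the gas phase to the conductor-like model of acetonitrile, the barrier of the trifluoromethyl member moves by +1.1 kcal/mol, that of the dimethoxymethyl member by +0.6 kcal/mol; the dimethoxymethyl member's barrier less the trifluoromethyl member's makes a gap of -0.8 kcal/mol before the change and of -1.3 kcal/mol after, a move of 0.5 kcal/mol. Among 134 counted pairs that 132 reactions of the class form, by size, the median move is 0.5 kcal/mol for a barrier and 0.2 kcal/mol for a gap, and eight gaps of ten move by 0.4 kcal/mol or less; of the 17 pairs whose gap is called in the gas phase, the order is kept in the conductor-like model of acetonitrile by 9, turned round by none and too close to call for 8; this pair is among those counted. Where a further pair of the class comes in, the gap in the gas phase carries over to the conductor-like model of acetonitrile as it is, within 0.4 kcal/mol in eight cases of ten; the barriers themselves move at least twice as far: 0.5 kcal/mol in the median against 0.2 kcal/mol; none of these numbers says how accurate the continuum model is. This pair's own move of the gap, 0.5 kcal/mol, lies beyond the 0.4 kcal/mol of eight in ten; and an order that cannot be called in the gas phase is called in the conductor-like model of acetonitrile: the lower barrier is the dimethoxymethyl member's.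

How often such an estimate holds was counted on some computed cases of the class; for further cases it may hold less often.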